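`C[C:1](C[C:7](N)([NH2:6])[CH2:5]O)=[O:8]`

Which of the bonds C5-C1, O8-H6, C7-C5 and N6-H6 have to be made and which have to be broken in `C[C:1](C[C:7](N)([NH2:6])[CH2:5]O)=[O:8]>>[H]/[N:6]=[C:7](\N)C[C:1](C)([OH:8])[CH2:5]O`?

The bonds that change in this step: a carbon-carbon bond forms, a hydrogen-oxygen bond forms, a carbon-carbon bond breaks, a hydrogen-nitrogen bond breaks, a carbon-nitrogen single bond becomes a double bond and a carbon-oxygen double bond becomes a single bond; the members of its class, steps that start from one molecule, drawn from a public data set and recomputed here, share this pattern. The class takes in which changing bonds share an atom and leaves out all else in a structure; in size the members go up to 10 non-hydrogen atoms.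

C5-C1 and O8-H6 are the two bonds to make; C7-C5 and N6-H6 are the two to break. The reactant is an open-chain ketone: C1 carries O8 as its carbonyl oxygen, a methyl group and a methylene group that links it to C7. C7 has four single bonds: to that methylene group, to the amino group of N6, to a second amino group, and to C5, the carbon of a hydroxymethyl group. H6 is one of the two hydrogens on N6. The hydroxymethyl group changes its carbon, from C7 to C1, and H6 changes its partner, from N6 to O8. C7-N6 rises to a double bond and C1-O8 drops to a single bond. At the saddle point C1, O8, H6, N6, C7 and C5 form a ring of six atoms. New in the product are an amidine at C7, with N6 as its imine nitrogen bearing one hydrogen, and a tertiary alcohol at C1, which now bears the hydroxymethyl group and the hydroxyl group of O8.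

B3LYP-D3(BJ)/def2-SVP, gas phase, for energies, geometries and harmonic frequencies alike; in this class one molecule passes through the saddle point, and both barriers count from the minimum at the reactant end of the path. No vibration is ever at rest; what all of them keep at absolute zero is the zero-point energy, and its change enters the barrier. This step's barrier is 58.8 kcal/mol in electronic energy and 56.3 kcal/mol with zero-point energy: a correction of -2.5 kcal/mol. Over 53 counted steps of the class: a median correction of -3.3 kcal/mol, -4.6 kcal/mol to -1.9 kcal/mol for four in five; this step's correction lies inside that range. An estimate for a further step of the class: its electronic barrier with 3.3 kcal/mol taken off, give or take 1.4 kcal/mol; at least four counted steps in five bear that out. Checked on this step itself: 55.5 kcal/mol from the rule, 56.3 kcal/mol from the calculation, a distance of 0.8 kcal/mol, inside the margin. On the same geometries the more reliable ωB97M-V/def2-TZVP gives this step an electronic barrier of 67.0 kcal/mol.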